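Begin with the ring of atoms in which the bonds change, and ask what has to be known to draw it. The step reads `CO[C:8](=[CH2:4])[O:1][CH2:3]/[CH:9]=[CH:5]/Oc1ccccc1>>CO[C:8]([CH2:4][C@@H:5](Oc1ccccc1)[CH:9]=[CH2:3])=[O:1]`. In the reactant, C4 is doubly bonded to C8, C8 carries a methoxy group and O1, O1 is joined to C3, C3 is joined to C9, and C9 is doubly bonded to C5, which bears the phenoxy group. At the saddle point the reacting atoms C4, C8, O1, C3, C9 and C5 form a ring of six, chair in shape. Across the step, C4-C5 forms and O1-C3 breaks. C8-O1 and C3-C9 each rise to a double bond, while C4-C8 and C9-C5 each drop to a single bond. The step drawn here, read from left to right, is a Claisen-type [3,3]-sigmatropic rearrangement of an allyl vinyl or allyl aryl ether, sulfide or amine.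

Where were these structures found? The saddle point and the minima on both sides were optimised at B3LYP-D3(BJ)/def2-SVP, and each further level is a single point on those structures. That leaves three open questions. How high is the barrier at each level, what is the reaction energy, and how far does each barrier shift against the level of the optimisation?

The level is B3LYP-D3(BJ)/def2-SVP in the gas phase, the energies are given in electronic energy and a barrier is counted from the reactant at its lowest located minimum, unless something else is named. How high, then, is the climb to the saddle point? The calculation arrives at a barrier that comes to 17.9 kcal/mol in electronic energy above the reactant at its lowest located minimum at B3LYP-D3(BJ)/def2-SVP in the gas phase. What separates the two ends of the step? Here the answer is a reaction energy of -32.9 kcal/mol in electronic energy between the reactant and the product, each at its lowest located minimum at B3LYP-D3(BJ)/def2-SVP in the gas phase.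

Now take the single point at PBE0-D3(BJ)/def2-TZVP. For the climb it yields a barrier that comes to 19.7 kcal/mol in electronic energy above the reactant at its lowest located minimum at PBE0-D3(BJ)/def2-TZVP//B3LYP-D3(BJ)/def2-SVP in the gas phase. Beside that barrier stands a reaction energy of -33.9 kcal/mol in electronic energy between the reactant and the product, each at its lowest located minimum at PBE0-D3(BJ)/def2-TZVP//B3LYP-D3(BJ)/def2-SVP in the gas phase. How large is the shift? Going from B3LYP-D3(BJ)/def2-SVP to PBE0-D3(BJ)/def2-TZVP//B3LYP-D3(BJ)/def2-SVP, in electronic energy in the gas phase, raises the barrier, counted from the reactant at its lowest located minimum, by 1.8 kcal/mol.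

The remaining single point is at ωB97X-D/6-311+G(d,p). What does the climb come to there? The answer is a barrier that comes to 22.1 kcal/mol in electronic energy above the reactant at its lowest located minimum at ωB97X-D/6-311+G(d,p)//B3LYP-D3(BJ)/def2-SVP in the gas phase. The two ends of the step are then separated by a reaction energy of -36.8 kcal/mol in electronic energy between the reactant and the product, each at its lowest located minimum at ωB97X-D/6-311+G(d,p)//B3LYP-D3(BJ)/def2-SVP in the gas phase. One number is still needed, the shift for this last level: going from B3LYP-D3(BJ)/def2-SVP to ωB97X-D/6-311+G(d,p)//B3LYP-D3(BJ)/def2-SVP, in electronic energy in the gas phase, raises the barrier, counted from the reactant at its lowest located minimum, by 4.2 kcal/mol.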